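The question is which bonds change in the step `N#Cc1ccc([N:5]=[N+:2]=[N-:3])cc1.NC(=O)[CH:6]=[CH2:7]>>N#Cc1ccc([N:5]2[N:2]=[N:3][C@H:6](C(N)=O)[CH2:7]2)cc1`, and how high the barrier of that step stands.

The bonds change in a ring of five atoms: at the saddle point the reacting atoms N5, N2, N3, C6 and C7 stand around it in that sequence, with C7 joining back to N5. On the left of the arrow these atoms belong to two separate molecules. The azide `N#Cc1ccc([N:5]=[N+:2]=[N-:3])cc1` carries a benzene ring with the cyano group on one side and the azide chain on the opposite side. N5 is the chain atom bonded to the benzene ring, N2 is the central nitrogen with a formal plus charge, and N3 is the terminal nitrogen with a formal minus charge. The alkene `NC(=O)[CH:6]=[CH2:7]` has a double bond between C6, which bears the carboxamide group and one hydrogen, and C7, a methylene end.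

The chain has two ends, N5 and N3, and the alkene has two carbons to offer, so the two partners can join at both ends of the chain. The drawn product `N#Cc1ccc([N:5]2[N:2]=[N:3][C@H:6](C(N)=O)[CH2:7]2)cc1` says which end goes where: N5-C7 forms and N3-C6 forms. Two new bonds thus arise in this step, and no bond breaks outright. N5-N2 drops to a single bond, and C7-C6 drops to a single bond. N2-N3 is drawn as a double bond on both sides of the arrow, and the formal charges on N2 and N3 are absent from the product as drawn. The product has one new ring of five atoms, made of three nitrogens in a row and two carbons, with the aryl group on N5 and the carboxamide group on C6. C6 is a stereocentre as drawn, and C7 is a methylene group bound to N5. The cyano group and the carboxamide group take part in no bond change.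

Each number in a solvent rests on single points at the gas-phase geometries, in electronic energy at B3LYP-D3(BJ)/def2-SVP, and is set against the gas phase; the barrier is counted from the complex of the two partners; up to 0.5 kcal/mol counts as about the same. The calculation gives this step a barrier of 18.7 kcal/mol in the gas phase. In acetonitrile the conductor-like model lowers the barrier by 1.2 kcal/mol and SMD lowers it by 2.1 kcal/mol. In toluene the conductor-like model lowers the barrier by 0.6 kcal/mol and SMD lowers it by 1.7 kcal/mol. Of the two solvents in the conductor-like model, acetonitrile gives the lower barrier, by 0.6 kcal/mol. By charge is meant the IAO charge. The labelled atoms are, as drawn, the azide nitrogens N5, N2 and N3 and the alkene carbons C6 and C7: N5-C7 and N3-C6 form at them, and N5-N2 and C7-C6 drop to single bonds. The labelled atoms bear 0.26 e less charge, whatever its sign, at the transition state than at the reactant end of the path. Of every 100 steps computed alike whose labelled atoms bear over 0.10 e less charge, signs aside, at the transition state, acetonitrile in the conductor-like model lowers the barrier in 31, leaves it about the same in 36 and raises it in 33: this step is one of the 31 with the lower barrier; in SMD acetonitrile lowers this step's barrier.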